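The structure to examine is `[CH2:8]([c:4]1[c:9](-[n:7]2[c:3](nn[c:5]2[CH3:6])[CH3:10])[cH:2]cc(c1)C1CC1)NC(=O)C`. Begin at the acetyl end, where the carbonyl carbon bears a methyl group and bonds to an amide nitrogen. That nitrogen leads through one further carbon, which carries H8, to C4 of a benzene ring. Going round this ring, a cyclopropyl group stands on the carbon opposite C9, and C2 and C4 both flank C9. From C9 the chain of bonds reaches N7, a nitrogen of a five-membered triazole ring. The moving part is therefore N7-C9, the only link between the benzene and triazole rings. The motion is the passage of two joined aromatic rings through a common plane. Of the four atoms beside the axis, C3 bears a methyl group, C5 bears a methyl group, C2 bears a hydrogen and C4 bears a methylene carbon. OrbMol v2 (a neural network potential) yielded the energies and coordinates.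

The forecaster began with the bond itself, a short link from carbon to nitrogen with substituents on all but one of the flanking positions, and concluded that the rings started close to perpendicular, with the methyl contacts gone and almost no conjugation left to lose. It allowed that the flexible arm, and perhaps a weak contact between the amide hydrogen and the triazole face, tilted the rings a little away from square. Forcing the rings flat, it reasoned, pressed the C5 methyl against the hydrogen on C2, a moderate clash, and the C3 methyl against the methylene on C4, the severe contact that it took to dominate the barrier. It then counted the relief on offer: the five-membered ring splayed its substituents outward, the angles at C9 and N7 could open, the rings could bow, the arm could turn its amide aside and the methyl groups could gear. These escapes placed the barrier below that of a comparable system of six-membered rings, while the short bond pushed it back up. The small gain in conjugation in the flat form counted for almost nothing, and the forecaster settled on a substantial barrier.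

Barriers start from the first minimum, in gas-phase electronic energy, where nothing else is named. The computation finds a 32.1 kcal/mol barrier in electronic energy. The path began from one starting conformer. On the barrier in electronic energy the forecaster gave 17.0 kcal/mol, which is 15.1 kcal/mol too low. It also gives a barrier of 34.6 kcal/mol in free energy at 298 K, low modes after Grimme. The end lies at 0.0 kcal/mol in electronic energy against the start, which counts as level, and the free energy of the step at 298 K comes to 0.0 kcal/mol.

How far do the rings turn on the way? The angle between the two ring planes reads 5° at the transition state, against about 85° in the first minimum and about 85° in the second minimum. The guess of 82° for the twist at the start was about 3° too narrow. The torsion C5-N7-C9-C4 measures 174° at the saddle point. In the flat form C5 lines up with C2, and C3 with C4. How tight do the contacts become? At the saddle point, where C5 meets C2, H6···H2 is down to 1.86 Å, and where C3 passes C4, H10···H8 closes to 1.88 Å at the saddle point. N7-C9 stands at 1.46 Å at the transition state, against 1.43 Å in the first minimum and 1.43 Å in the second minimum. A turn in the opposite sense is equivalent in the drawing, as one ring is symmetric about the axis, and was not computed. The angle N7-C9-C2 is 120° in the first minimum, 116° at the transition state and 119° in the second minimum. The potential aims to copy ωB97M-V/def2-TZVPD.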